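`[Cl:6][C:9][Cl:8].CC(C)(C1OCCO1)[C:5]#[CH:4]`

Two chlorine atoms, Cl6 and Cl8, sit on the reacting carbon C9 of the carbene `Cl[C]Cl`, while one hydrogen atom sits on the alkyne end C4 of `[CH:4]#[C:5]C(C)(C)C1OCCO1`, and the other alkyne carbon, C5, carries a carbon with two methyl groups. The reaction as drawn is `[Cl:6][C:9][Cl:8].CC(C)(C1OCCO1)[C:5]#[CH:4]>>CC(C)(C1OCCO1)[C:5]1=[CH:4][C@:9]1([Cl:6])[Cl:8]`. The step drawn here, read from left to right, is an addition of a singlet carbene to an alkyne (a cyclopropene forms). On the left, C9 is drawn with two bonds, both to chlorine, and with neutral formal charge. C4 and C5 are joined by a triple bond at the end of the chain of the second molecule. The carbon next to C5 also bears a five-membered ring of two oxygen atoms and three carbon atoms, attached through the ring carbon that stands between the two oxygen atoms. On the right stands a single molecule, `CC(C)([C:5]1=[CH:4][C:9]1([Cl:6])[Cl:8])C1OCCO1`. The new bonds are C9-C4 and C9-C5, and they close a three-membered ring of C4, C5 and C9. C4-C5 drops to a double bond within that ring. C9 now has four bonds, and the drawing shows none of the bonds of the two reactants as gone.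

All energies are electronic energies in the gas phase; reaction energies are differences between the separate, relaxed molecules of the two sides; the geometries come from B3LYP-D3(BJ)/def2-SVP and stay the same at both levels. This step's reaction energy reads -68.8 kcal/mol at B3LYP/def2-SVP and -76.3 kcal/mol at B3LYP-D3(BJ)/def2-SVP; the shift is -7.5 kcal/mol. For this class (239 counted steps), the same change of level shifts the reaction energy by -4.7 kcal/mol in the median, by -7.8 kcal/mol to -3.3 kcal/mol in eight of ten; this step is among those counted and lies inside that span. For a further step in this class, take 4.7 kcal/mol off its reaction energy at B3LYP/def2-SVP to estimate the one at B3LYP-D3(BJ)/def2-SVP, with a margin of 3.1 kcal/mol, as far as that span reaches from the median; that margin is on the change of level alone. For this step the rule yields -68.8 kcal/mol less 4.7 kcal/mol, that is -73.5 kcal/mol; the calculation at B3LYP-D3(BJ)/def2-SVP has -76.3 kcal/mol, 2.8 kcal/mol away, inside the margin. B3LYP-D3(BJ)/def2-SVP puts this step's reaction energy too low: on the same geometries ωB97M-V/def2-TZVP gives -69.5 kcal/mol.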